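`C[Si](C)(C)[C:5]1=[C:9](Cl)[CH2:8][N:4]=[N:3][CH2:6]1`

Methylene carbons C6 and C8 carry the two carbon-nitrogen bonds that change in `C[Si](C)(C)[C:5]1=[C:9](Cl)[CH2:8][N:4]=[N:3][CH2:6]1>>C[Si](C)(C)[C:5]([C:9](Cl)=[CH2:8])=[CH2:6].[N:4]#[N:3]`; next to them stand C5, which bears a trimethylsilyl group, and C9, which bears a chlorine atom. As drawn, from left to right, this step is a retro-Diels-Alder loss of dinitrogen from a 3,6-dihydropyridazine to a diene. The reactant is a six-membered ring of four carbons and two nitrogens, running C5, C6, N3, N4, C8, C9, with one double bond between C5 and C9 and another between N3 and N4. The product side holds two molecules: an open-chain diene with the four carbons C6, C5, C9 and C8 in a row, and dinitrogen, made up of N3 and N4. Two bonds break, C8-N4 and C6-N3, and no pair of atoms that stands unbonded in the ring is joined by a new bond. C8-C9 rises to a double bond, and C5-C6 rises to a double bond. C9-C5 drops to a single bond, the link between the two double bonds of the diene. N3-N4 rises to a triple bond, and each nitrogen ends bonded only to the other nitrogen. C6 and C8 are the methylene ends of the diene, C5 and C9 its inner carbons. A reaction energy is the difference between the separate, relaxed molecules of the two sides; both levels are run on one set of geometries, from B3LYP-D3(BJ)/def2-SVP; the comparison is of electronic energies in the gas phase. The reaction energy of this step is -34.4 kcal/mol at M06-2X/def2-TZVP, -33.8 kcal/mol at ωB97M-V/def2-TZVP, a shift of +0.6 kcal/mol. For this class (345 counted steps), shifts run from +0.6 kcal/mol to +1.8 kcal/mol in eight cases of ten, with a median of +1.1 kcal/mol; this step, one of those counted, lies at the lower end of that span. For a further step in this class, add 1.1 kcal/mol to the value at M06-2X/def2-TZVP, and the result estimates its reaction energy at ωB97M-V/def2-TZVP, give or take 0.7 kcal/mol, that span's farthest reach from its median; the margin tells how well the one level can stand in for the other in this class, not how accurate either is. For this step the rule yields -34.4 kcal/mol plus 1.1 kcal/mol, that is -33.3 kcal/mol, where ωB97M-V/def2-TZVP gives -33.8 kcal/mol; the difference, 0.5 kcal/mol, is inside the margin.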